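In `CC(=O)[CH:4]=[N+:2]=[N-:6].CC[C:3]#[C:8]C>>CC[C:3]1=[C:8](C)[N:6]=[N:2][C@H:4]1C(C)=O`, C4 carries a hydrogen and an acetyl group beside its bond to N2, and N6 is the terminal nitrogen. On the alkyne, C3 bears an ethyl group and C8 a methyl group. Two bonds form, C4-C3 and N6-C8, and the product holds a ring of five atoms. C4-N2 drops to a single bond, and C3-C8 drops from a triple to a double bond. As drawn, from left to right, this step is a 1,3-dipolar cycloaddition of a diazo compound to an alkyne.

How high is the climb to the saddle point, from which starting point is it counted, and how much does the number depend on the method and the surroundings? In the transition state the reacting atoms form a ring of five atoms, and the carbonyl group on C4 is s-trans.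

Take the height. For this question, the level is ωB97M-V/def2-TZVP//B3LYP-D3(BJ)/def2-SVP in the gas phase, the energies are given in electronic energy and a barrier is counted from the separated molecules, unless something else is named. The two reactants face a barrier of 20.2 kcal/mol at ωB97M-V/def2-TZVP//B3LYP-D3(BJ)/def2-SVP in the gas phase, in electronic energy, above the separated molecules.

The partners can also meet in a complex, a minimum at the reactant end of the path. Starting from that complex, the step meets a barrier of 25.8 kcal/mol at ωB97M-V/def2-TZVP//B3LYP-D3(BJ)/def2-SVP in the gas phase, in electronic energy, above the complex of the two partners. How far apart do the two zeros lie on the geometry's own level? Counted from the complex of the two partners the barrier in electronic energy at B3LYP-D3(BJ)/def2-SVP in the gas phase is 7.5 kcal/mol higher than counted from the separated molecules. One caution: in a basis of this size each partner borrows the other's basis functions once the two are close, which lowers the complex and the transition state by a few kcal/mol against the separated molecules (basis-set superposition).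

Does the height depend on the method applied to the same structures? Level after level on the same structures (the saddle point and the minima on both sides, from B3LYP-D3(BJ)/def2-SVP), the barrier in electronic energy above the separated molecules in the gas phase reads 16.0 kcal/mol at B3LYP-D3(BJ)/def2-SVP, 18.3 kcal/mol at PBE0-D3(BJ)/def2-TZVP, 20.6 kcal/mol at ωB97X-D/6-311+G(d,p), 22.9 kcal/mol at ωB97X-D/def2-TZVP and 20.2 kcal/mol at ωB97M-V/def2-TZVP. Each of these can also be read as a shift. With B3LYP-D3(BJ)/def2-SVP as the reference, PBE0-D3(BJ)/def2-TZVP//B3LYP-D3(BJ)/def2-SVP gives a barrier, counted from the separated molecules, that is 2.3 kcal/mol higher, in electronic energy in the gas phase. Next, with B3LYP-D3(BJ)/def2-SVP as the reference, ωB97X-D/6-311+G(d,p)//B3LYP-D3(BJ)/def2-SVP gives a barrier, counted from the separated molecules, that is 4.6 kcal/mol higher, in electronic energy in the gas phase. The third shift belongs to the remaining range-separated calculation: with B3LYP-D3(BJ)/def2-SVP as the reference, ωB97X-D/def2-TZVP//B3LYP-D3(BJ)/def2-SVP gives a barrier, counted from the separated molecules, that is 6.9 kcal/mol higher, in electronic energy in the gas phase.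

What does a surrounding continuum do to the count? For the first solvent, going from the gas phase to a conductor-like polarizable continuum model of toluene at B3LYP-D3(BJ)/def2-SVP, in electronic energy, raises the barrier, counted from the separated molecules, by 1.8 kcal/mol, and going from the gas phase to the SMD (solvation model based on density) continuum model of toluene at B3LYP-D3(BJ)/def2-SVP, in electronic energy, raises the barrier, counted from the separated molecules, by 2.0 kcal/mol. The second solvent comes next: going from the gas phase to a conductor-like polarizable continuum model of acetonitrile at B3LYP-D3(BJ)/def2-SVP, in electronic energy, raises the barrier, counted from the separated molecules, by 3.2 kcal/mol, and going from the gas phase to the SMD (solvation model based on density) continuum model of acetonitrile at B3LYP-D3(BJ)/def2-SVP, in electronic energy, raises the barrier, counted from the separated molecules, by 3.2 kcal/mol.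

Where does the step lead once the ring has closed? The step has a reaction energy of -37.0 kcal/mol at B3LYP-D3(BJ)/def2-SVP in the gas phase, in electronic energy, between the minima at the two ends of the path. The same path has a reaction energy of -41.5 kcal/mol at ωB97M-V/def2-TZVP//B3LYP-D3(BJ)/def2-SVP in the gas phase, in electronic energy, between the minima at the two ends of the path.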